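In `O=[N+]([O-])c1cccc([C:2](=[CH2:7])/[CH:9]=[CH:8]\[CH3:1])c1>>O=[N+]([O-])c1cccc(/[C:2]([CH3:7])=[CH:9]/[CH:8]=[CH2:1])c1`, H1-C7 forms and H1-C1 breaks. One hydrogen, H1, changes carbon: it starts on C1, the methyl carbon at one end of the chain, and finishes on C7, the methylene carbon at the other end. Between those two atoms the chain runs C1, C8, C9, C2, C7, five carbons in all, and C2 carries the aryl ring, whose nitro group stands meta to the point of attachment. As drawn, the reactant holds a conjugated diene, with one double bond between C2 and C7 and one between C8 and C9, and C1 hangs on the end of that diene as a methyl group. The double bond between C8 and C9 is drawn cis, with C1 and C2 on the same side of it. Taking H1 from C1 and placing it on C7 requires the double bonds of the chain to be moved along by one position. C1-C8 rises to a double bond and C9-C2 rises to a double bond. C8-C9 drops to a single bond and C2-C7 drops to a single bond. The new diene runs C2, C9, C8, C1, so that C1 becomes a methylene end and C7 becomes a methyl group on C2. The former methyl and the former methylene have swapped roles. In the product as drawn, the aryl ring and C8 stand on opposite sides of the double bond between C2 and C9, and C7 stands on the same side as C8. The aryl ring and the nitro group take part in none of these changes, and the formal charges on the nitro group are drawn alike on both sides. The reacting atoms are six: five carbons and one hydrogen. How high is the barrier for carrying H1 from C1 to C7?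

Energies are electronic, at B3LYP-D3(BJ)/def2-SVP; the barrier is counted from the minimum at the reactant end of the path; each number in a solvent rests on single points at the gas-phase geometries and is set against the gas phase; 0.5 kcal/mol or less counts as about the same. For the passage of H1 from C1 to C7 the calculation gives a barrier of 32.3 kcal/mol in the gas phase. Acetonitrile lowers the barrier by 0.2 kcal/mol in the conductor-like model and lowers it by 0.4 kcal/mol in SMD: both count as about the same as in the gas phase. Toluene lowers the barrier by 0.1 kcal/mol in the conductor-like model and lowers it by 0.2 kcal/mol in SMD: both count as about the same as in the gas phase. Between the two solvents in the conductor-like model the barrier differs by 0.1 kcal/mol, which counts as about the same. The charges are IAO charges. The named atoms are the five chain carbons C1, C8, C9, C2 and C7 and the migrating hydrogen H1; at them H1-C7 forms, H1-C1 breaks, C1-C8 and C9-C2 each rise to a double bond, and C8-C9 and C2-C7 each drop to a single bond. At the transition state the named atoms bear about as much charge, signs aside, as at the reactant end of the path. Take 100 steps computed alike whose named atoms bear about as much charge, signs aside, at the transition state: acetonitrile in the conductor-like model lowers the barrier in 51 of them, leaves it about the same in 33 and raises it in 16; this step is among the 33 with about the same barrier; in SMD acetonitrile leaves this step's barrier about the same.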